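`C[C@@:6]12[C@@H]([N+](=O)[O-])C[C@@H:7]([CH:1]=[N:8]1)[N:5]=[N:4]2`

Two bonds have to break, C6-N4 and N5-C7, and none has to be made between atoms that start apart: `C[C@@:6]12[C@@H]([N+](=O)[O-])C[C@@H:7]([CH:1]=[N:8]1)[N:5]=[N:4]2>>C[C:6]1=[N:8][CH:1]=[CH:7]C[C@@H]1[N+](=O)[O-].[N:5]#[N:4]`. The reactant `C[C@:6]12[N:8]=[CH:1][C@H:7](C[C@@H]1[N+](=O)[O-])[N:5]=[N:4]2` is a bicycle whose bridgehead atoms are C6 and C7. Three bridges of two atoms each join them: N4 and N5, linked by a double bond; N8 and C1, also linked by a double bond; and a saturated pair made of the carbon that carries the nitro group and a methylene carbon. N4, N8 and the nitro-bearing carbon are bonded to C6, while N5, C1 and the methylene carbon are bonded to C7. As drawn, from left to right, this step is a retro-Diels-Alder loss of dinitrogen from the bicyclic adduct of an azine and an alkene. C6 carries a methyl group and has no hydrogen, and its neighbour on the saturated bridge carries the nitro group and one hydrogen. C7 carries one hydrogen, and its neighbour on that bridge is the methylene carbon, which separates C7 from the nitro-bearing carbon. C1 carries one hydrogen; N4, N5 and N8 carry none. Cutting C6-N4 and N5-C7 takes N4 and N5 out of the bicycle as `[N:5]#[N:4]`, in which the two nitrogens share a triple bond where the reactant has a double bond. What remains is the single ring `C[C:6]1=[N:8][CH:1]=[CH:7]C[C@@H]1[N+](=O)[O-]`, made up of C6, N8, C1, C7, the methylene carbon and the nitro-bearing carbon. In this ring C6-N8 rises to a double bond, C7-C1 rises to a double bond, and C1-N8 drops to a single bond. The drawn product has a chain of alternating double and single bonds running from C6 through N8 and C1 to C7. The reactant is drawn with three stereocentres: C6, C7 and the nitro-bearing carbon. The methyl group stays on C6, the hydrogens stay on C7 and C1, and the nitro group stays on its carbon, which is the one stereocentre drawn in the product. Counted from the minimum at the reactant end of the path, the energies are electronic, at B3LYP-D3(BJ)/def2-SVP in the gas phase; how far a bond has come is measured by the share made of its change in Wiberg bond order from end to end of the path. The step has a barrier of 6.3 kcal/mol and a reaction energy of -36.0 kcal/mol. The saddle point has C6-N4 at 1.83 Å (bond order 0.56) and N5-C7 at 1.81 Å (bond order 0.60). There the two breaking bonds have come 37% of their way on the mean; in its class, 376 steps computed alike, the median is 39% and eight of ten lie between 36% and 42%: this step lies at the lower edge of that span, within a point of its end. Cut in two at their median reaction energy, -35.3 kcal/mol, these steps stand so: the more downhill half has its saddle points at a median of 38%, the other half at 39%: within a point of each other: in this class the two halves do not part; this step is of the more downhill half. Three classes, computed alike and ordered by their median reaction energies, each with that median and, behind it, the median of how far the bonds have come at its saddle points: this step's class, 376 steps: -35.3 kcal/mol, 39%; a 6 pi electrocyclic ring closure, 176 steps: -22.7 kcal/mol, 40%; a 1,3-dipolar cycloaddition of nitrous oxide to an alkene, 79 steps: +0.9 kcal/mol, 42%. Eight of ten or more of the steps of this step's class keep within 3 points of its median; allow for as much on a next step of the class. At the more reliable ωB97M-V/def2-TZVP the median reaction energy for the 1,3-dipolar cycloaddition of nitrous oxide to an alkene would be about -5 kcal/mol in place of +0.9 kcal/mol, so over half of the steps counted for it are downhill, not uphill.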